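Read from left to right, `CC[CH:4]=[N+:2]=[N-:1].COC[C:6]#[CH:8]>>CC[C@H:4]1[N:2]=[N:1][C:6](COC)=[CH:8]1` asks for two new bonds, C4-C8 and N1-C6. No bond has to be broken outright. C4-N2 drops to a single bond, and C8-C6, a triple bond on the left, is a double bond on the right. C4 is the carbon of the diazo group and carries an ethyl group and a hydrogen. N2 stands between C4 and the terminal nitrogen N1. In the alkyne, C8 is the end carbon with its hydrogen, and C6 carries the methoxymethyl group. The drawn product has a ring of five atoms, running from C4 through N2, N1, C6 and C8 back to C4. As drawn, from left to right, this step is a 1,3-dipolar cycloaddition of a diazo compound to an alkyne.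

The structures of this step were optimised at B3LYP-D3(BJ)/def2-SVP: the two reactants, the product and the saddle point between them, where the reacting atoms form a ring of five atoms. Every other level in this discussion is a single point on those structures. Two questions stand open. How high is the barrier at each level? And how far does each value stand from the one at the level of the geometry?

The setting, unless another is named: electronic energy, B3LYP-D3(BJ)/def2-SVP, the gas phase, with a barrier measured from the separated molecules. On the surface where the saddle point was located, the calculation gives a barrier of 8.2 kcal/mol in electronic energy above the separated molecules at B3LYP-D3(BJ)/def2-SVP in the gas phase. One level shares its basis set with the geometry's own, and it yields a barrier of 7.4 kcal/mol in electronic energy above the separated molecules at PBE0-D3(BJ)/def2-SVP//B3LYP-D3(BJ)/def2-SVP in the gas phase. Two levels then share a second basis set. The first of these returns a barrier of 11.2 kcal/mol in electronic energy above the separated molecules at M06-2X/6-311+G(d,p)//B3LYP-D3(BJ)/def2-SVP in the gas phase. The second returns a barrier of 12.0 kcal/mol in electronic energy above the separated molecules at ωB97X-D/6-311+G(d,p)//B3LYP-D3(BJ)/def2-SVP in the gas phase. That second functional, carried over to a third basis set, gives a barrier of 13.6 kcal/mol in electronic energy above the separated molecules at ωB97X-D/def2-TZVP//B3LYP-D3(BJ)/def2-SVP in the gas phase. A further functional on the third basis set comes out with a barrier of 11.7 kcal/mol in electronic energy above the separated molecules at ωB97M-V/def2-TZVP//B3LYP-D3(BJ)/def2-SVP in the gas phase.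

Now the step as a whole, from the two partners to the ring. The geometry's own level gives a reaction energy of -58.3 kcal/mol in electronic energy between the separate, relaxed molecules of the two sides at B3LYP-D3(BJ)/def2-SVP in the gas phase. Its companion on the same basis set gives a reaction energy of -67.2 kcal/mol in electronic energy between the separate, relaxed molecules of the two sides at PBE0-D3(BJ)/def2-SVP//B3LYP-D3(BJ)/def2-SVP in the gas phase. On the second basis set the calculation finds a reaction energy of -58.2 kcal/mol in electronic energy between the separate, relaxed molecules of the two sides at M06-2X/6-311+G(d,p)//B3LYP-D3(BJ)/def2-SVP in the gas phase. Its partner there yields a reaction energy of -60.9 kcal/mol in electronic energy between the separate, relaxed molecules of the two sides at ωB97X-D/6-311+G(d,p)//B3LYP-D3(BJ)/def2-SVP in the gas phase. The third basis set brings a reaction energy of -59.2 kcal/mol in electronic energy between the separate, relaxed molecules of the two sides at ωB97X-D/def2-TZVP//B3LYP-D3(BJ)/def2-SVP in the gas phase. The last entry on it is a reaction energy of -60.7 kcal/mol in electronic energy between the separate, relaxed molecules of the two sides at ωB97M-V/def2-TZVP//B3LYP-D3(BJ)/def2-SVP in the gas phase.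

That leaves the second question, taken in the same order of levels and for the barrier alone. Set against B3LYP-D3(BJ)/def2-SVP, PBE0-D3(BJ)/def2-SVP//B3LYP-D3(BJ)/def2-SVP moves the barrier, counted from the separated molecules, by 0.8 kcal/mol: the two values count as about the same; both barriers are in electronic energy in the gas phase. Turning to the second basis set, set against B3LYP-D3(BJ)/def2-SVP, M06-2X/6-311+G(d,p)//B3LYP-D3(BJ)/def2-SVP raises the barrier, counted from the separated molecules, by 3.0 kcal/mol; both barriers are in electronic energy in the gas phase. Its partner on that basis set comes next: set against B3LYP-D3(BJ)/def2-SVP, ωB97X-D/6-311+G(d,p)//B3LYP-D3(BJ)/def2-SVP raises the barrier, counted from the separated molecules, by 3.8 kcal/mol; both barriers are in electronic energy in the gas phase. On the third basis set, set against B3LYP-D3(BJ)/def2-SVP, ωB97X-D/def2-TZVP//B3LYP-D3(BJ)/def2-SVP raises the barrier, counted from the separated molecules, by 5.4 kcal/mol; both barriers are in electronic energy in the gas phase. For the remaining level, set against B3LYP-D3(BJ)/def2-SVP, ωB97M-V/def2-TZVP//B3LYP-D3(BJ)/def2-SVP raises the barrier, counted from the separated molecules, by 3.5 kcal/mol; both barriers are in electronic energy in the gas phase.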